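In the reaction as drawn, `c1(c(cc(C#CC[C@H](O[C@@H]2O[C@@H]([C@H]([C@@H]([C@H]2O)O)O)CO)[C@H](O)c2ccc(c(O)c2)O)c[c:5]1)O)OC[CH:8]=[CH2:6]>>c1c(O)c2[c:5]([CH2:6][CH:8]CO2)cc1C#CC[C@@H]([C@@H](c1cc(O)c(cc1)O)O)O[C@H]1[C@@H]([C@@H](O)[C@@H]([C@H](O1)CO)O)O`, C5 is the radical carbon of an aromatic ring. One ring neighbour of C5 bears the oxygen of an allyl ether, and the carbon beyond that neighbour carries a hydroxyl group. The other ring neighbour of C5 is an unsubstituted ring carbon, which stands next to the ring carbon holding the alkyne side chain with its sugar and its dihydroxyphenyl ring. The allyl group is joined to the ether oxygen through a methylene carbon. Beyond that methylene lies C8, double-bonded to C6, the terminal methylene carbon.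

In kind, the step is a closure of a six-membered ring by an aryl radical on an allyl group.

One bond forms, C6-C5. C6-C8 falls to a single bond, and the product carries its radical centre on C8. The bonds of the alkyne and the sugar are drawn unchanged.

How close are C6 and C5 at the saddle point? How much has C6-C8 lengthened there, set beside the reactant and the product? What is the barrier, and how much energy separates the two sides?

The optimised reactant has C6-C8 at 1.32 Å at the path's reactant end. The transition state shows C6-C5 at 2.32 Å in the transition state, alongside C6-C8 measuring 1.34 Å at the saddle. The product has a C6-C5 separation of 1.51 Å in the path's last minimum and C6-C8 measuring 1.48 Å at the end of the path.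

For the energies, the zero is the minimum on the reactant side, in gas-phase free energy (Grimme's treatment of low modes, 1 atm and 298 K). The source of energies and structures is a neural network potential, OrbMol v2. For this closure, the computation gives a barrier of 7.4 kcal/mol. On the product side stands a -37.8 kcal/mol reaction energy, between the path's two minima. The barrier rests on one starting conformer. The potential imitates ωB97M-V in def2-TZVPD.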